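`CC(C)/[CH:5]=[S+:7]/[O-:3].C[C:8](c1ccco1)=[CH2:6]`

Both reactions start from the same partner, `CC(C)/[CH:5]=[S+:7]/[O-:3]`, in which C5 carries an isopropyl group and a double bond to S7, and S7 carries O3, with a formal positive charge on S7 and a formal negative charge on O3. Both also share the frame of the second partner: a double bond C8-C6 with a methylene end at C6 and a methyl group on C8. In each reaction C5-C8 forms and O3-C6 forms, C5-S7 drops to a single bond, C8-C6 drops to a single bond, and a ring of five atoms closes through C5, S7, O3, C6 and C8.

One thing differs: the remaining group on C8. In one member it is a 2-furyl group, `C[C:8](c1ccco1)=[CH2:6]`; in the other it is a cyclopropyl group, `C[C:8](C1CC1)=[CH2:6]`. The exchange thus sits directly on a reacting atom: C8 is one end of the new bond C5-C8, and it is joined to C6, one end of the new bond O3-C6. What does this exchange do to the barrier? Does its mark stay at C8, or does it reach C6 and O3 at the other end of the forming ring?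

Throughout, the level is ωB97M-V/def2-TZVP//B3LYP-D3(BJ)/def2-SVP in the gas phase and the energies are given in electronic energy, unless something else is named; a barrier is counted from the separated molecules. Between the two members, from the cyclopropyl member to the 2-furyl member the barrier in electronic energy above the separated molecules at ωB97M-V/def2-TZVP//B3LYP-D3(BJ)/def2-SVP in the gas phase goes down by 2.0 kcal/mol, from 23.5 kcal/mol to 21.5 kcal/mol.

Each member's transition state comes next, with its bonds and charges; the bond orders are of Wiberg's kind, in the IAO basis and the charges are IAO charges, at B3LYP-D3(BJ)/def2-SVP. In both members the reacting atoms form a ring of five atoms at the transition state, endo. Endo and exo go by the alkene's methyl group here, and not by the group that is varied. The transition state is early in both members. How have the two forming bonds come along on average? The two members are about the same in the mean share of their change in bond order that the two forming bonds have made and the charge on C5, all at the transition state.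

Of these two bonds, C5-C8 stands at the atom with the exchanged group, and O3-C6 stands at the other end of the ring. How do they compare in progress? O3-C6 and C5-C8 are about equally far along at the transition state of the cyclopropyl member. How evenly do the bonds change in the two members? The synchronicity at the transition state of the cyclopropyl member, 1.00, is larger than that at the transition state of the 2-furyl member, 0.84.

What do the charges show, atom by atom, from one member to the other? At the atom bearing the exchanged group, the charge on C8 at the transition state of the cyclopropyl member, -0.01 e, is more positive than that at the transition state of the 2-furyl member, -0.05 e. At its neighbour, the methylene end that meets O3, the charge on C6 at the transition state of the 2-furyl member, -0.16 e, is more positive than that at the transition state of the cyclopropyl member, -0.19 e. On the oxygen that bonds to that methylene end, the charge on O3 at the transition state of the cyclopropyl member, -0.69 e, is more negative than that at the transition state of the 2-furyl member, -0.66 e.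

Where does the step end? The two ring products are `CC(C)[C@H]1SOC[C@]1(C)c1ccco1` and `CC(C)[C@@H]1SOC[C@@]1(C)C1CC1`. For these two ends, the reaction energy in electronic energy between the separate, relaxed molecules of the two sides at ωB97M-V/def2-TZVP//B3LYP-D3(BJ)/def2-SVP in the gas phase for the cyclopropyl member, -32.1 kcal/mol, is lower than that for the 2-furyl member, -30.1 kcal/mol.

Finally, for the two barriers, the barrier in electronic energy above the separated molecules at B3LYP-D3(BJ)/def2-SVP in the gas phase for the cyclopropyl member, 11.8 kcal/mol, is higher than that for the 2-furyl member, 9.5 kcal/mol.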